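Read the drawn structures first. The diene `C/[CH:4]=[CH:2]/[CH:7]=[CH:1]/CO` bears a methyl group on C4 and a hydroxymethyl group on C1, while its inner carbons C2 and C7 carry only hydrogen. The partner `CNC(=O)[CH:3]=[CH2:8]` bears a methylcarbamoyl group on C3, and C8 is a methylene end.

Two pairings of these termini are possible. Path 2 is drawn as `C/[CH:4]=[CH:2]/[CH:7]=[CH:1]/CO.CNC(=O)[CH:3]=[CH2:8]>>CNC(=O)[C@@H:3]1[C@@H:1](CO)[CH:7]=[CH:2][C@@H:4](C)[CH2:8]1`, and path 1 forms the same two bonds: C4-C8 forms and C1-C3 forms, which places the hydroxymethyl-bearing carbon next to the amide-bearing carbon in the new ring. Path 3 is drawn as `C/[CH:4]=[CH:2]/[CH:7]=[CH:1]/CO.CNC(=O)[CH:3]=[CH2:8]>>CNC(=O)[C@H:3]1[C@@H:4](C)[CH:2]=[CH:7][C@@H:1](CO)[CH2:8]1`, and path 4 forms the same two bonds: C4-C3 forms and C1-C8 forms. Each pairing comes in two shapes: path 1 and path 3 are endo, path 2 and path 4 are exo. On every path, the reacting atoms form a ring of six atoms at the transition state.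

The forecaster reasoned that the amide group would make C8 the more electrophilic end. It reasoned that C8 should pair with C4 because the oxygen near C1 would pull inductively. The forecaster expected that the hydroxyl hydrogen on path 1 and path 2 could reach the amide oxygen and that this contact would lower those transition states further. The forecaster reasoned that endo would lie below exo within each pairing.

Here the level is ωB97M-V/def2-TZVP//B3LYP-D3(BJ)/def2-SVP in the gas phase, energies are told in electronic energy and a barrier is measured from the separated molecules, save where something else is named. As to the sequence of the four barriers, the blind forecast that the barriers would rise in the order path 1, path 2, path 3 and path 4 holds as far as the calculation tells them apart: in rising order of the barrier in electronic energy above the separated molecules at ωB97M-V/def2-TZVP//B3LYP-D3(BJ)/def2-SVP in the gas phase: path 1, 15.4 kcal/mol; path 3, 16.5 kcal/mol, and path 2, 16.8 kcal/mol, and path 4, 16.9 kcal/mol, about the same.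

How far have the forming bonds come at these saddle points? Bond orders are Wiberg bond orders in the IAO basis, at B3LYP-D3(BJ)/def2-SVP. The transition state is early in all four paths.

Start with the exo shape of the first pairing. C4-C8 has made 43% of its change in bond order at the transition state of path 2, and C1-C3 has made 29% of its change in bond order. This structure has a synchronicity of 0.82 at the transition state of path 2.

The second pairing, in its endo shape, involves a different set of bonds. C4-C3 has made 30% of its change in bond order at the transition state of path 3, and C1-C8 has made 44% of its change in bond order. Its saddle point has a synchronicity of 0.81 at the transition state of path 3.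

The exo shape of that pairing comes next. C4-C3 has made 28% of its change in bond order at the transition state of path 4, and C1-C8 has made 48% of its change in bond order. Put side by side, at the transition state of path 4, C4-C3 is less advanced than C1-C8. The same structure has a synchronicity of 0.74 at the transition state of path 4.

The endo shape of the first pairing remains. C4-C8 has made 45% of its change in bond order at the transition state of path 1, and C1-C3 has made 28% of its change in bond order. Put side by side, at the transition state of path 1, C4-C8 is further along than C1-C3. Here the calculation has a synchronicity of 0.76 at the transition state of path 1.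

Now the energies again. Path 1 is favoured over path 3, of the paths computed. Between those two, the barrier in electronic energy above the separated molecules at ωB97M-V/def2-TZVP//B3LYP-D3(BJ)/def2-SVP in the gas phase of path 3 lies 1.1 kcal/mol above that of path 1. Within the first pairing, the barrier in electronic energy above the separated molecules at ωB97M-V/def2-TZVP//B3LYP-D3(BJ)/def2-SVP in the gas phase of path 2 lies 1.4 kcal/mol above that of path 1. Across both pairing and shape, the barrier in electronic energy above the separated molecules at ωB97M-V/def2-TZVP//B3LYP-D3(BJ)/def2-SVP in the gas phase of path 1 lies 1.5 kcal/mol below that of path 4.

Turning to the products, the calculation has a reaction energy of -46.7 kcal/mol in electronic energy between the separate, relaxed molecules of the two sides at ωB97M-V/def2-TZVP//B3LYP-D3(BJ)/def2-SVP in the gas phase on path 2. Next comes a reaction energy of -42.9 kcal/mol in electronic energy between the separate, relaxed molecules of the two sides at ωB97M-V/def2-TZVP//B3LYP-D3(BJ)/def2-SVP in the gas phase on path 3. Beside these stands a reaction energy of -45.8 kcal/mol in electronic energy between the separate, relaxed molecules of the two sides at ωB97M-V/def2-TZVP//B3LYP-D3(BJ)/def2-SVP in the gas phase on path 4. Finally there is a reaction energy of -47.1 kcal/mol in electronic energy between the separate, relaxed molecules of the two sides at ωB97M-V/def2-TZVP//B3LYP-D3(BJ)/def2-SVP in the gas phase on path 1.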